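The groups on the reacting atoms can be read straight off the drawing: `[CH:3]#[N+:6][NH-:8].CC(=O)N[C:7](C)=[CH2:5]>>CC(=O)N[C@:7]1(C)[CH:3]=[N:6][NH:8][CH2:5]1`. As drawn, from left to right, this step is a 1,3-dipolar cycloaddition of a nitrile imine to an alkene. The nitrile imine is a chain of three heavy atoms. C3 carries one hydrogen and a triple bond to N6, N6 bears the formal plus charge, and N8 carries one hydrogen and the formal minus charge. The alkene has two quite different ends. C5 is a plain methylene end, with two hydrogens on it. C7 carries a methyl group and the nitrogen of an acetamide group, and that nitrogen has one hydrogen and an acetyl group on it. The right side is a single neutral molecule built on a ring of five atoms: C7, C3, N6, N8 and C5. Two new bonds join the partners. C3-C7 is a new bond from the carbon end of the nitrile imine to the substituted alkene carbon, and N8-C5 is a new bond from its nitrogen end to the methylene end. No bond is gone outright: C7-C5 drops to a single bond, and C3-N6, triple on the left, is drawn double on the right. In the product, C7 carries four different groups and is drawn with one set configuration. Reaction energies are differences between the separate, relaxed molecules of the two sides; both levels are run on one set of geometries, from B3LYP-D3(BJ)/def2-SVP; the comparison is of electronic energies in the gas phase. For this step the calculation gives a reaction energy of -61.1 kcal/mol at M06-2X/def2-TZVP and of -64.9 kcal/mol at ωB97M-V/def2-TZVP, a shift of -3.8 kcal/mol. For this class (323 counted steps), the shift has its median at -3.4 kcal/mol; -4.1 kcal/mol to -2.9 kcal/mol holds eight of ten; this step, one of those counted, lies inside that span. On a further step of the class, the class's rule gives its reaction energy at ωB97M-V/def2-TZVP as the one at M06-2X/def2-TZVP less 3.4 kcal/mol, with a margin of 0.7 kcal/mol, that span's farthest reach from its median; that margin is on the change of level alone. This step by the rule: -61.1 kcal/mol less 3.4 kcal/mol comes to -64.5 kcal/mol, where ωB97M-V/def2-TZVP gives -64.9 kcal/mol, 0.4 kcal/mol away, inside the margin.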